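`[N-:5]=[N+:6]=[O:8].c1cncc(C[C:3]#[CH:7])c1`

Look for two bonds to make, O8-C3 and N5-C7, in this step: `[N-:5]=[N+:6]=[O:8].c1cncc(C[C:3]#[CH:7])c1>>c1cncc(C[c:3]2[o:8][n:6][n:5][cH:7]2)c1`. The step drawn here, read from left to right, is a 1,3-dipolar cycloaddition of nitrous oxide to an alkyne.

What do you have on the left? One partner is nitrous oxide, a chain of three atoms with N6 in the middle, a formal positive charge on N6 and a formal negative charge on N5. The other partner, `[CH:7]#[C:3]Cc1cccnc1`, is a terminal alkyne: C7 carries one hydrogen, and C3 carries a methylene group that leads to a pyridine ring, at a ring carbon meta to the nitrogen.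

What do you get on the right? The product, `c1cncc(C[c:3]2[cH:7][n:5][n:6][o:8]2)c1`, is a neutral molecule with a new five-membered ring of one oxygen, two nitrogens and two carbons. How are those atoms linked? From C3 you reach O8, then N6, then N5, then C7, and C7 is bonded back to C3.

What is gone? No atom leaves, and the drawing marks no bond as broken. O8-N6 and N6-N5 are double bonds on the left and ring bonds on the right; C3-C7 is the triple bond on the left and a ring bond on the right. And the substituents? O8 and N5 carry none on either side.

Both levels are run on one set of geometries, from B3LYP-D3(BJ)/def2-SVP; a reaction energy is the difference between the separate, relaxed molecules of the two sides; electronic energies in the gas phase are used throughout. At B3LYP-D3(BJ)/def2-SVP this step's reaction energy is -46.1 kcal/mol; at B3LYP-D3(BJ)/def2-TZVP it is -41.0 kcal/mol: the reaction energy shifts by +5.1 kcal/mol. In this class, with 119 steps counted, shifts run from +5.3 kcal/mol to +6.3 kcal/mol in eight cases of ten, with a median of +5.8 kcal/mol; among those counted, this step lies under that span. On a further step of the class, add 5.8 kcal/mol to its reaction energy at B3LYP-D3(BJ)/def2-SVP to estimate the one at B3LYP-D3(BJ)/def2-TZVP, give or take 0.5 kcal/mol (how far that span reaches from its median); the margin tells how well the one level can stand in for the other in this class, not how accurate either is. This step by the rule: -46.1 kcal/mol plus 5.8 kcal/mol comes to -40.3 kcal/mol; the calculation at B3LYP-D3(BJ)/def2-TZVP has -41.0 kcal/mol; the difference, 0.7 kcal/mol, is outside the margin; if the 5.8 kcal/mol is left out, the gap comes to 5.1 kcal/mol.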